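`Cc1ccc([CH2:6][S:7][S@@:2](C(C)C)=[O:1])cc1`

Five atoms make up the ring at the saddle point, C6, S7, S2, O1 and H6, and the step that builds it is `Cc1ccc([CH2:6][S:7][S@@:2](C(C)C)=[O:1])cc1>>Cc1ccc([CH:6]=[S:7])cc1.CC(C)[S:2][OH:1]`. On the left, C6 carries H6, S7 and the benzene ring with its methyl group. S7 is joined to S2, and S2 carries the isopropyl group and O1. Reading across the arrow: H6-C6 breaks, H6-O1 forms and S7-S2 breaks. C6-S7 rises to a double bond and S2-O1 drops to a single bond. H6 moves from C6 to O1, and the two molecules on the right are `Cc1ccc(C=S)cc1` and `CC(C)SO`. The step drawn here, read from left to right, is a syn elimination of a thiosulfinate over five centres, giving a thiocarbonyl compound and a sulfenic acid.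

The saddle point and the minima on both sides were optimised at B3LYP-D3(BJ)/def2-SVP in the gas phase, and each other level in these notes is a single point on those structures. What does the barrier come to at each level? How far apart do the levels put it? And what separates the two sides of the step in energy? Two things to keep apart in my notes: the barrier belongs to the saddle point, the reaction energy to the two sides. Unless something else is named, an energy here is an electronic energy at B3LYP-D3(BJ)/def2-SVP in the gas phase and a barrier is counted from the reactant at its lowest located minimum.

Shifts come before the barriers themselves, taken one functional after another. For the first single-point level, going from B3LYP-D3(BJ)/def2-SVP to B3LYP/6-31G(d)//B3LYP-D3(BJ)/def2-SVP, in electronic energy in the gas phase, raises the barrier, counted from the reactant at its lowest located minimum, by 1.2 kcal/mol. Then comes the other single point: going from B3LYP-D3(BJ)/def2-SVP to M06-2X/6-311+G(d,p)//B3LYP-D3(BJ)/def2-SVP, in electronic energy in the gas phase, raises the barrier, counted from the reactant at its lowest located minimum, by 4.7 kcal/mol.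

Now the barriers themselves, in that same order, with the geometry's own level at the head. Keeping the structures of the saddle point and of the minima on both sides as B3LYP-D3(BJ)/def2-SVP gave them, the barrier in electronic energy above the reactant at its lowest located minimum in the gas phase is 16.4 kcal/mol at B3LYP-D3(BJ)/def2-SVP, 17.6 kcal/mol at B3LYP/6-31G(d) and 21.1 kcal/mol at M06-2X/6-311+G(d,p).

Last, the two sides of the step, noted in the same order. For the step as a whole the calculation gives a reaction energy of 13.5 kcal/mol at B3LYP-D3(BJ)/def2-SVP in the gas phase, in electronic energy, between the separate, relaxed molecules of the two sides. Next to it I write down a reaction energy of 5.6 kcal/mol at B3LYP/6-31G(d)//B3LYP-D3(BJ)/def2-SVP in the gas phase, in electronic energy, between the separate, relaxed molecules of the two sides. The third entry is a reaction energy of 9.4 kcal/mol at M06-2X/6-311+G(d,p)//B3LYP-D3(BJ)/def2-SVP in the gas phase, in electronic energy, between the separate, relaxed molecules of the two sides. Outside that comparison, ωB97M-V/def2-TZVP, which benchmarks usually find more accurate, gives this step a barrier of 27.1 kcal/mol and a reaction energy of +19.6 kcal/mol on the same geometries.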